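`CC[S@:4](=O)[O:5][CH2:8][C:2]#[C:7]C1CCC1`

Look at five atoms: S4, O5, C8, C2 and C7. At the transition state the reacting atoms form a ring of five atoms, and you can trace that chain on the drawing. Here is the reaction: `CC[S@:4](=O)[O:5][CH2:8][C:2]#[C:7]C1CCC1>>CC[S:4](=O)(=[O:5])[C:7](C1CCC1)=[C:2]=[CH2:8]`. The step drawn here, read from left to right, is a [2,3] rearrangement of a propargyl sulfinate to an allenyl sulfone.

Start on the left-hand side. S4 carries an ethyl group and a doubly bonded oxygen, and it is joined to O5. O5 is joined to the methylene carbon C8, C8 is joined to C2, and C2 is triply bonded to C7, which bears a cyclobutyl group. Now the right-hand side. S4 is bonded to C7, and O5 is doubly bonded to S4. So C8-O5 breaks and C7-S4 forms. C2-C8 rises to a double bond, O5-S4 rises to a double bond, and C7-C2 goes from a triple to a double bond. C7, C2 and C8 then make up an allene.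

How high is the barrier of this step? And when you quote it, which number do you mean: which kind of energy, which method, which surroundings? You need a convention. What follows is electronic energy at ωB97M-V/def2-TZVP on geometries from B3LYP-D3(BJ)/def2-SVP in the gas phase, with each barrier counted from the reactant at its lowest located minimum, wherever nothing else is named. On that footing, the saddle point carries a barrier of 34.5 kcal/mol in electronic energy above the reactant at its lowest located minimum at ωB97M-V/def2-TZVP//B3LYP-D3(BJ)/def2-SVP in the gas phase.

Now walk through the kinds of energy, one at a time. Bring in zero-point energy, and the step shows a barrier of 33.0 kcal/mol in electronic energy with zero-point energy above the reactant at its lowest located minimum at ωB97M-V/def2-TZVP//B3LYP-D3(BJ)/def2-SVP in the gas phase. For a second view, take the method of the geometries: at B3LYP-D3(BJ)/def2-SVP in the gas phase, electronic energy with zero-point energy in place of electronic energy lowers the barrier, counted from the reactant at its lowest located minimum, by 1.5 kcal/mol. What about enthalpy? The calculation has a barrier of 32.7 kcal/mol in enthalpy above the reactant at its lowest located minimum at ωB97M-V/def2-TZVP//B3LYP-D3(BJ)/def2-SVP in the gas phase. Seen from the method of the geometries, at B3LYP-D3(BJ)/def2-SVP in the gas phase, enthalpy in place of electronic energy lowers the barrier, counted from the reactant at its lowest located minimum, by 1.8 kcal/mol.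

And free energy? The saddle point then carries a barrier of 34.8 kcal/mol in free energy (harmonic, 1 atm) above the reactant at its lowest located minimum at ωB97M-V/def2-TZVP//B3LYP-D3(BJ)/def2-SVP in the gas phase. Seen from the method of the geometries, at B3LYP-D3(BJ)/def2-SVP in the gas phase, free energy (harmonic, 1 atm) in place of electronic energy moves the barrier, counted from the reactant at its lowest located minimum, by 0.3 kcal/mol: the two values count as about the same. What if you treat the low modes after Grimme? Then you have a barrier of 33.8 kcal/mol in free energy (low modes after Grimme, 1 atm) above the reactant at its lowest located minimum at ωB97M-V/def2-TZVP//B3LYP-D3(BJ)/def2-SVP in the gas phase.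

The standard state says at which pressure or concentration each species is counted when its free energy is quoted, and for a dissolved species that reference is a concentration. Switch the standard state and you have a barrier of 34.8 kcal/mol in free energy (harmonic, 1 M) above the reactant at its lowest located minimum at ωB97M-V/def2-TZVP//B3LYP-D3(BJ)/def2-SVP in the gas phase. With Grimme's low modes as well, you have a barrier of 33.8 kcal/mol in free energy (low modes after Grimme, 1 M) above the reactant at its lowest located minimum at ωB97M-V/def2-TZVP//B3LYP-D3(BJ)/def2-SVP in the gas phase.

Now hold the geometries fixed and change the method. With the saddle point and the minima on both sides kept as optimised at B3LYP-D3(BJ)/def2-SVP, the barrier in electronic energy above the reactant at its lowest located minimum in the gas phase comes to 33.6 kcal/mol at B3LYP-D3(BJ)/def2-SVP, 27.5 kcal/mol at B3LYP-D3(BJ)/def2-TZVP, 41.3 kcal/mol at M06-2X/6-31G(d), 40.4 kcal/mol at ωB97X-D/def2-SVP and 34.5 kcal/mol at ωB97M-V/def2-TZVP. How does each method stand against the one that made the geometries? Take the first case: with B3LYP-D3(BJ)/def2-SVP as the reference, B3LYP-D3(BJ)/def2-TZVP//B3LYP-D3(BJ)/def2-SVP gives a barrier, counted from the reactant at its lowest located minimum, that is 6.1 kcal/mol lower, in electronic energy in the gas phase. Next in the row, with B3LYP-D3(BJ)/def2-SVP as the reference, M06-2X/6-31G(d)//B3LYP-D3(BJ)/def2-SVP gives a barrier, counted from the reactant at its lowest located minimum, that is 7.7 kcal/mol higher, in electronic energy in the gas phase. And for the remaining functional, with B3LYP-D3(BJ)/def2-SVP as the reference, ωB97X-D/def2-SVP//B3LYP-D3(BJ)/def2-SVP gives a barrier, counted from the reactant at its lowest located minimum, that is 6.8 kcal/mol higher, in electronic energy in the gas phase.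

Last, the surroundings of the molecule. What does a continuum around it do? The barrier, counted from the reactant at its lowest located minimum, falls by 1.9 kcal/mol on the way from the gas phase into a conductor-like polarizable continuum model of acetonitrile, at B3LYP-D3(BJ)/def2-SVP, in electronic energy. Change the continuum, and the barrier, counted from the reactant at its lowest located minimum, moves by 1.0 kcal/mol on the way from the gas phase into a conductor-like polarizable continuum model of toluene, at B3LYP-D3(BJ)/def2-SVP, in electronic energy: the two values count as about the same. With a model of another kind, the barrier, counted from the reactant at its lowest located minimum, moves by 0.0 kcal/mol on the way from the gas phase into the SMD (solvation model based on density) continuum model of toluene, at B3LYP-D3(BJ)/def2-SVP, in electronic energy: the two values count as about the same.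

And where does the step lead? It ends with a reaction energy that comes to -9.5 kcal/mol in electronic energy between the minima at the two ends of the path at ωB97M-V/def2-TZVP//B3LYP-D3(BJ)/def2-SVP in the gas phase. It also shows a reaction energy that comes to 2.5 kcal/mol in electronic energy between the minima at the two ends of the path at B3LYP-D3(BJ)/def2-SVP in the gas phase.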